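Read off `COC(=O)[CH:7]=[N+:4]=[N-:1].CC[C:9](C)=[S:2]>>CC[C@:9]1(C)[N:1]=[N:4][C@H:7](C(=O)OC)[S:2]1`, the bonds to be made are C7-S2 and N1-C9, and no bond breaks outright. As drawn, from left to right, this step is a 1,3-dipolar cycloaddition of a diazo compound to a thiocarbonyl group. The diazo compound `COC(=O)[CH:7]=[N+:4]=[N-:1]` is methyl diazoacetate. Its C7 carries one hydrogen and the methyl ester group and is double-bonded to N4, which bears a formal positive charge, while the end nitrogen N1 bears a formal negative charge. In the thiocarbonyl partner `CC[C:9](C)=[S:2]`, C9 carries a methyl group and an ethyl group and is double-bonded to S2. In the step, C7-N4 drops to a single bond and S2-C9 drops to a single bond. New in the product `CC[C@:9]1(C)[N:1]=[N:4][C@H:7](C(=O)OC)[S:2]1` is a five-membered ring running S2, C7, N4, N1, C9, with both formal charges gone. C7 now bears S2, N4, its hydrogen and the ester group, and C9 bears S2, N1, the methyl group and the ethyl group. Both carbons are drawn as stereocentres. Both barriers count from the separated molecules, at B3LYP-D3(BJ)/def2-SVP in the gas phase, with geometries and harmonic frequencies of that level; in this class two molecules meet at the saddle point. Zero-point energy is what a molecule's vibrations keep at absolute zero; a barrier takes in its change from starting point to saddle point. A correction of +1.5 kcal/mol leads from this step's barrier of 5.0 kcal/mol in electronic energy to 6.5 kcal/mol with zero-point energy. In the 44 steps counted for this class the median correction is +1.4 kcal/mol, four in five from +1.0 kcal/mol to +1.8 kcal/mol; this step's correction lies inside that range. A margin of 0.4 kcal/mol around the electronic barrier plus 1.4 kcal/mol took in at least four in five of these steps: keep it for a further step. Here: 5.0 kcal/mol plus 1.4 kcal/mol makes 6.4 kcal/mol, against 6.5 kcal/mol computed: 0.1 kcal/mol apart, inside the margin.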